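Before trusting any number, look at what the drawing gives: `C/[CH:6]=[CH:2]\N.C[CH2:8][CH2:1][NH2:9]>>[NH:9]=[CH2:1].C[CH:6]([CH2:2]N)[CH2:8]C`. N9 carries H9 and is bonded to C1; C1 is bonded to C8, and C8 carries a methyl group. On the other molecule, C2 carries an amino group, C6 carries a methyl group, and a double bond joins the two. Partner A is `C[CH2:8][CH2:1][NH2:9]`, which bears C1, H9, C8 and N9, and partner B is `C/[CH:6]=[CH:2]\N`, which bears C2 and C6.

Which bonds must change? H9-C2 and C8-C6 form, while N9-H9 and C1-C8 break. C1-N9 rises to a double bond and C2-C6 drops to a single bond. So H9 passes from N9 to C2, and C8 with its methyl group passes from C1 to C6.

What can be argued from the structures alone? The forecaster reasoned that the step must break a strong unactivated carbon-carbon single bond in one concerted event. The forecaster thought an alkyl group would be a poor migrating group compared with hydrogen. It expected a barrier above that of an ordinary ene reaction with hydrogen transfer. The forecaster expected C8 to stand roughly midway between its old and new partners. The forecaster argued that the nitrogen lone pair and the leaving hydrogen would assist the cleavage of C1-C8. It expected C1-C8 to be further along than C8-C6 at the transition state.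

What has to be known now is the geometry of the saddle point, where H9, N9, C1, C8, C6 and C2 form a ring of six atoms. The optimised transition state has lengths of 1.36 Å for H9-C2 and 2.30 Å for C8-C6 and 1.28 Å for N9-H9 and 2.28 Å for C1-C8 at the transition state. The two bonds that break start from a C1-C8 distance of 1.54 Å at the reactant end of the path and an N9-H9 distance of 1.02 Å. On the new carbon-carbon contact, the blind forecast of 2.25 Å for C8-C6 at the transition state was 0.05 Å too short, which counts as a hit. The forecast of 2.15 Å for C1-C8 was 0.13 Å too short, which counts as a hit.

Distances say where the atoms are, but how far has each bond come? Bond orders are Wiberg bond orders in the IAO basis and charges are IAO charges. Among the forming bonds, H9-C2 has made 46% of its change in bond order at the transition state, and C8-C6 has made 45% of its change in bond order. H9-C2 and C8-C6 are about equally far along at the transition state. On the breaking side, N9-H9 has made 48% of its change in bond order at the transition state, and C1-C8 has made 62% of its change in bond order. The blind forecast that C1-C8 would be further along than C8-C6 at the transition state has the numbers leaning in its favour: they put C1-C8 ahead, though not by enough on every measure for a firm call.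

Where does that leave the saddle point between the two ends? Across the step, the four forming and breaking bonds have made 50% of their change in bond order on average at the transition state, and the transition state is central. Is there any stop along the way? The path runs in one stage.

Only now does energy enter, and its terms need fixing: barriers are counted from the separated molecules; unless something else is named they are given in electronic energy, in the gas phase, at B3LYP-D3(BJ)/def2-SVP. How high is the step? The calculation gives a barrier in electronic energy above the separated molecules at B3LYP-D3(BJ)/def2-SVP in the gas phase that comes to 91.9 kcal/mol. As for the height, the blind forecast of 55.0 kcal/mol for the barrier in electronic energy above the separated molecules at B3LYP-D3(BJ)/def2-SVP in the gas phase was 36.9 kcal/mol too low.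

What does it cost to bend each partner into shape? The bill opens with 93.4 kcal/mol of electronic energy to distort partner A into its transition-state shape at B3LYP-D3(BJ)/def2-SVP in the gas phase. Next comes 27.4 kcal/mol of electronic energy to distort partner B into its transition-state shape at B3LYP-D3(BJ)/def2-SVP in the gas phase. Set against these stands an electronic interaction energy of -28.8 kcal/mol between the two distorted partners at the transition state at B3LYP-D3(BJ)/def2-SVP in the gas phase.

And where does the step end? The calculation arrives at a reaction energy of 5.3 kcal/mol in electronic energy between the separate, relaxed molecules of the two sides at B3LYP-D3(BJ)/def2-SVP in the gas phase. For steps of this kind the more reliable ωB97M-V/def2-TZVP puts the barrier about 12 kcal/mol higher than B3LYP-D3(BJ)/def2-SVP does, which would make it about 104 kcal/mol for this step.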